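`O=[N+]([O-])/[CH:9]=[CH:5]/[O:2][CH2:1][CH:6]=[CH2:3]`

Two bonds carry this rearrangement: C9-C3 forms and O2-C1 breaks. Read it off the starting material `O=[N+]([O-])/[CH:9]=[CH:5]/[O:2][CH2:1][CH:6]=[CH2:3]`. O2 links the allyl part, C1, C6 and C3, to the nitro-substituted vinyl part, C5 and C9. C9 bears the nitro group, and C3 is the open methylene end of the allyl unit. When these two carbons join and the allyl carbon C1 leaves O2, the other four bonds of the chain have to adjust. C5-O2 rises to a double bond, which gives the aldehyde. C1-C6 rises to a double bond, which gives the new terminal alkene. C9-C5 drops to a single bond, and C6-C3 drops to a single bond. The product is `O=[N+]([O-])[C@@H:9]([CH2:3][CH:6]=[CH2:1])[CH:5]=[O:2]`, with the nitro group, the aldehyde and the allyl chain all on C9.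

At the saddle point the reacting atoms form a ring of six atoms, and its shape is a chair. This saddle point and the minima on both sides were optimised at B3LYP-D3(BJ)/def2-SVP in the gas phase. Every other level named below is a single point on those structures.

For somebody who plans to use such a step, the questions are practical ones. How high is the barrier? How does the number change when another level is named beside it? What does the reaction give back in energy? A word on conventions comes before any number: energies are given in electronic energy at B3LYP-D3(BJ)/def2-SVP in the gas phase, unless something else is named, and a barrier is counted from the reactant at its lowest located minimum.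

For the climb to the chair, with the saddle point and the minima on both sides kept as optimised at B3LYP-D3(BJ)/def2-SVP, the barrier in electronic energy above the reactant at its lowest located minimum in the gas phase comes to 28.1 kcal/mol at B3LYP-D3(BJ)/def2-SVP, 31.4 kcal/mol at B3LYP/def2-SVP, 26.3 kcal/mol at B3LYP-D3(BJ)/def2-TZVP, 29.6 kcal/mol at PBE0-D3(BJ)/def2-TZVP and 34.6 kcal/mol at ωB97X-D/def2-SVP.

Now the other side of the step, the aldehyde. The geometry's own level yields a -12.6 kcal/mol reaction energy in electronic energy between the separate, relaxed molecules of the two sides at B3LYP-D3(BJ)/def2-SVP in the gas phase. With the dispersion term left out, the result is a -10.8 kcal/mol reaction energy in electronic energy between the separate, relaxed molecules of the two sides at B3LYP/def2-SVP//B3LYP-D3(BJ)/def2-SVP in the gas phase. The next level in line has a -12.3 kcal/mol reaction energy in electronic energy between the separate, relaxed molecules of the two sides at B3LYP-D3(BJ)/def2-TZVP//B3LYP-D3(BJ)/def2-SVP in the gas phase. Then comes a -12.7 kcal/mol reaction energy in electronic energy between the separate, relaxed molecules of the two sides at PBE0-D3(BJ)/def2-TZVP//B3LYP-D3(BJ)/def2-SVP in the gas phase. The remaining one shows a -14.7 kcal/mol reaction energy in electronic energy between the separate, relaxed molecules of the two sides at ωB97X-D/def2-SVP//B3LYP-D3(BJ)/def2-SVP in the gas phase.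

What remains is each level's barrier set against that of the geometry's own level. As for the dispersion term, at B3LYP-D3(BJ)/def2-SVP, in electronic energy, the D3(BJ) dispersion term lowers the barrier, counted from the reactant at its lowest located minimum, by 3.2 kcal/mol. With the same functional and the other basis set, going from B3LYP-D3(BJ)/def2-SVP to B3LYP-D3(BJ)/def2-TZVP//B3LYP-D3(BJ)/def2-SVP, in electronic energy in the gas phase, lowers the barrier, counted from the reactant at its lowest located minimum, by 1.8 kcal/mol. Going from B3LYP-D3(BJ)/def2-SVP to PBE0-D3(BJ)/def2-TZVP//B3LYP-D3(BJ)/def2-SVP, in electronic energy in the gas phase, raises the barrier, counted from the reactant at its lowest located minimum, by 1.5 kcal/mol. Going from B3LYP-D3(BJ)/def2-SVP to ωB97X-D/def2-SVP//B3LYP-D3(BJ)/def2-SVP, in electronic energy in the gas phase, raises the barrier, counted from the reactant at its lowest located minimum, by 6.4 kcal/mol.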